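In the reaction `COC(=O)C[C:6]#[N+:5][S-:2].C/[CH:1]=[CH:9]/OC(F)(F)F>>COC(=O)C[C:6]1=[N:5][S:2][C@H:9](OC(F)(F)F)[C@H:1]1C`, a methylene group carrying a methyl ester sits on C6 of one molecule, while the other has a methyl group on C1 and a trifluoromethoxy group on C9. The step drawn here, read from left to right, is a 1,3-dipolar cycloaddition of a nitrile sulfide to an alkene.

In the nitrile sulfide, C6 is triply bonded to N5, and N5 is singly bonded to the terminal sulfur S2. N5 carries a formal positive charge and S2 a formal negative charge. The methylene carbon lies between C6 and the ester carbonyl carbon, so the ester group is attached to no reacting atom directly. In the alkene, C1 and C9 are joined by a double bond and each bears one hydrogen, with the methyl and trifluoromethoxy groups trans across that bond as drawn. The oxygen of the trifluoromethoxy group is bonded directly to C9, and the three fluorines sit on the carbon beyond it. Two bonds form: C6-C1 joins the nitrile carbon to the methyl-bearing alkene carbon, and S2-C9 joins the sulfur to the oxygen-bearing alkene carbon. In the same step, C6-N5 passes from a triple bond to a double bond as drawn, and C1-C9 drops to a single bond. The neutral product holds a new five-membered ring containing one sulfur, one nitrogen and three carbons, and the formal charges are gone. C9 now bears sulfur, oxygen, carbon and hydrogen, C1 is a second stereocentre bearing the methyl group, and the ester side chain remains outside the ring on C6.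

Barriers from the separated molecules, in electronic energy, in the gas phase, on geometries optimised at B3LYP-D3(BJ)/def2-SVP. The barrier of this step: 11.3 kcal/mol at M06-2X/def2-TZVP; 9.8 kcal/mol at ωB97M-V/def2-TZVP; the move, -1.5 kcal/mol. In its class, 453 steps computed alike, the same change comes to -1.4 kcal/mol in the median and to between -2.0 kcal/mol and -0.9 kcal/mol in eight of ten: this step lies inside that span. In eight of ten or more of these steps the class's median, added to the barrier at M06-2X/def2-TZVP, gave the barrier at ωB97M-V/def2-TZVP to within 0.6 kcal/mol: on a next step of the class computed alike allow for that much. For this step too the sum came within the allowance: 9.9 kcal/mol, 0.1 kcal/mol from its barrier at ωB97M-V/def2-TZVP.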